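I read the drawing before anything else. My starting molecule is `COc1ccc([C:2]([O:6][CH2:9][CH:1]=[CH2:3])=[CH2:5])cc1`. C2 carries three things: O6, the methylene end C5 through a double bond, and an aryl ring with a methoxy group at the para position. O6 leads on to C9, a methylene carbon. C9 is joined to C1, and C1 is double-bonded to the methylene end C3. Beyond the chain itself, C5, C9, C1 and C3 bear nothing but hydrogens. The aryl ring sits on C2, and I note that as the one substituent on the chain.

Now the change. The reaction as drawn is `COc1ccc([C:2]([O:6][CH2:9][CH:1]=[CH2:3])=[CH2:5])cc1>>COc1ccc([C:2](=[O:6])[CH2:5][CH2:3][CH:1]=[CH2:9])cc1`. C5-C3 forms. O6-C9 breaks. C2-O6 rises to a double bond, and C5-C2 drops to a single bond. C9-C1 rises to a double bond, and C1-C3 drops to a single bond. The reacting atoms form a ring of six atoms: C5, C2, O6, C9, C1 and C3. The product is `[CH2:9]=[CH:1][CH2:3][CH2:5][C:2](=[O:6])c1ccc(OC)cc1`, a ketone with the aryl ring on C2 and a terminal alkene at C1 and C9.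

Where is the fork, then? I put it in the shape. Both paths make and break the same bonds. One path goes by the name chair, the other by the name boat. On the chair path the six atoms lie roughly as in the chair form of cyclohexane. On the boat path they lie roughly as in its boat form.

Here I bring in a blind forecast. The forecaster reasoned that the chair would keep the bond being made and the bond being broken staggered. The forecaster reasoned that the boat would stack the two three-atom fragments directly over one another. It thought that C2 and C1 would then eclipse and push the energy of the boat up. It judged that the aryl group would count equally in both shapes. The forecaster assumed that the hydrogens on the other reacting atoms would do nothing to reverse the preference. The forecaster expected that the chair path would have the lower barrier. The forecaster guessed a size for the gap from a margin it assumed for ethers of this kind.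

Here the level is ωB97M-V/def2-TZVP//B3LYP-D3(BJ)/def2-SVP in the gas phase, energies are told in electronic energy and a barrier is measured from the reactant at its lowest located minimum, save where something else is named. On the order of the two paths, the blind forecast that the chair path would have the lower barrier holds: the barrier in electronic energy above the reactant at its lowest located minimum at ωB97M-V/def2-TZVP//B3LYP-D3(BJ)/def2-SVP in the gas phase on the boat path, 33.7 kcal/mol, is higher than that on the chair path, 28.8 kcal/mol. The blind forecast of 4.0 kcal/mol for the gap by which the chair path would lie below the other, both barriers taken in electronic energy above the reactant at its lowest located minimum at ωB97M-V/def2-TZVP//B3LYP-D3(BJ)/def2-SVP in the gas phase, came out 0.9 kcal/mol too small, which counts as a hit.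

I write the verdict down. The chair path is favoured over the boat path, of the paths computed, and the barrier in electronic energy above the reactant at its lowest located minimum at ωB97M-V/def2-TZVP//B3LYP-D3(BJ)/def2-SVP in the gas phase of the boat path lies 4.9 kcal/mol above that of the chair path.

Now I look inside the two saddle points. I need a yardstick for that. By bond order is meant the Wiberg bond order in the IAO basis, at B3LYP-D3(BJ)/def2-SVP. I begin with what the two share. The two paths are about the same in the mean share of their change in bond order that the two forming and breaking bonds have made and the share of its change in bond order that C5-C3 has made, all at the transition state. I also place each saddle point along its path. The transition state is central in both paths.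

Next I turn to the bond that breaks, O6-C9. The share of its change in bond order that O6-C9 has made at the boat transition state, 54%, is larger than that at the chair transition state, 48%. On the boat path I set the two drawn bonds side by side. O6-C9 is further along than C5-C3 at the boat transition state. Then I ask how evenly the two bonds move on each path. The synchronicity at the chair transition state, 0.82, is larger than that at the boat transition state, 0.71.

I go on to the end of both paths, the product. The reaction energy in electronic energy between the reactant and the product, each at its lowest located minimum at ωB97M-V/def2-TZVP//B3LYP-D3(BJ)/def2-SVP in the gas phase on the chair path, -22.4 kcal/mol, and that on the boat path, -22.4 kcal/mol, are about the same.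

One further pair of barriers remains. The barrier in electronic energy above the reactant at its lowest located minimum at B3LYP-D3(BJ)/def2-SVP in the gas phase on the chair path, 23.8 kcal/mol, is lower than that on the boat path, 27.8 kcal/mol.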